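`C[S@:7]([CH2:6][C:3](C=O)=[CH2:5])=[O:9]>>C[S:7][O:9][CH2:5][C:3](C=O)=[CH2:6]`

`CC(=O)O[C:3](=[CH2:5])[CH2:6][S@@:7](C)=[O:9]>>CC(=O)O[C:3]([CH2:5][O:9][S:7]C)=[CH2:6]`

Read from left to right, both reactions drawn here are of one class: each is a [2,3]-sigmatropic rearrangement of an allylic sulfoxide or selenoxide (the Mislow-Evans type).

One group separates the two: the formyl member has a formyl group on C3, and the acetoxy member has an acetoxy group there, bound to C3 through its ester oxygen. The rest of the two reactants is the same. In each, the terminal methylene C5 is double-bonded to C3, and C3 is joined to the methylene C6, which carries the sulfinyl sulfur S7. S7 also bears a methyl group and O9.

The reacting atoms are C5, C3, C6, S7 and O9, with the same bond changes in both members. C5-O9 forms and C6-S7 breaks. Along with those, C5-C3 drops to a single bond, C3-C6 rises to a double bond, and S7-O9 drops to a single bond.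

Note for later: the varied group sits on C3, the central carbon of the allyl unit, right next to C5 and C6, the carbons where a bond forms and where one breaks. C3 keeps its three neighbours, and the group stays on it.

In each product, C6 is the terminal methylene, double-bonded to C3. C5 is a methylene bound to O9, and O9 is bound to S7, which still bears its methyl group.

The zero of both barriers is the reactant at its lowest located minimum; no lower barrier is named where the two lie within 1.0 kcal/mol; one set of geometries, from the gas phase, serves both media; electronic energy and the level B3LYP-D3(BJ)/def2-SVP apply to every barrier here.

The formyl member's barrier stands at 13.2 kcal/mol and the acetoxy member's at 17.5 kcal/mol in the gas phase: the two lie 4.3 kcal/mol apart, and the formyl member has the lower barrier.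

The barriers in a conductor-like polarizable continuum model of acetonitrile are 15.0 kcal/mol for the formyl member and 18.9 kcal/mol for the acetoxy member: the two lie 3.9 kcal/mol apart, and the formyl member has the lower barrier.

With the change of medium the formyl member's barrier moves by +1.8 kcal/mol and the acetoxy member's by +1.4 kcal/mol; taken as the acetoxy member's barrier less the formyl member's, the gap is +4.3 kcal/mol in the gas phase and +3.9 kcal/mol in the conductor-like model of acetonitrile, a move of 0.4 kcal/mol.

Across 131 counted pairs of 119 reactions in this class, the median size of a barrier's move is 2.6 kcal/mol, that of a gap's move 0.4 kcal/mol; 1.3 kcal/mol or less is the move of eight gaps in ten; of the 76 pairs with a called gap in the gas phase the order is the same in the conductor-like model of acetonitrile for 64, the other way round for none and too close to call for 12; the class's count takes in this pair too.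

Should a further pair of this class come up, the gap in the gas phase carries over to the conductor-like model of acetonitrile as it is, within 1.3 kcal/mol in eight cases of ten; the barriers themselves move at least twice as far: 2.6 kcal/mol in the median against 0.4 kcal/mol; these numbers leave aside how near the continuum model comes to the truth.

The gap of this pair moves by 0.4 kcal/mol, which lies within the 1.3 kcal/mol that covers eight cases of ten; the pair's order holds: the formyl member has the lower barrier in the gas phase and in the conductor-like model of acetonitrile.

How often such an estimate holds was counted on some computed cases of the class; for further cases it may hold less often.

The def2-SVP basis is too small for the bonds of oxidised sulfur. The gas-phase barriers are better taken from ωB97M-V/def2-TZVP, which on the same geometries gives 24.2 kcal/mol for the formyl member and 29.4 kcal/mol for the acetoxy member.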